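The bonds to be made and broken in `C1CC1[C:2]#[CH:6].C[BH:3]C>>C[B:3](C)/[CH:6]=[CH:2]/C1CC1` are three: C6-B3 and C2-H3 form, and B3-H3 breaks.

As drawn, from left to right, this step is a hydroboration of an alkyne by a free monomeric borane, boron and hydrogen adding to one side over four centres.

The alkyne is `[CH:6]#[C:2]C1CC1`, ethynylcyclopropane. Its triple bond joins C6, the terminal carbon, which carries one hydrogen, to C2, the internal carbon, which carries the cyclopropyl group. That group is a ring of three carbon atoms, and the ring stands unchanged in the product. The carbon attached to C2 is the methine carbon of this ring: it bears one hydrogen and the two ring methylene groups. The borane is `C[BH:3]C`, dimethylborane. B3 carries two methyl groups and the hydrogen H3, which makes three bonds at boron in all. The product is `CB(C)/C=C/C1CC1`, an alkenylborane. All three species are neutral as drawn, and one molecule of each reactant gives one molecule of product, with no atom lost.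

Reading the labels across the arrow, B3 goes to the terminal carbon C6, and H3 goes to the internal carbon C2. Boron thus binds the carbon that bears a hydrogen, and it hands its own hydrogen to the carbon that bears the ring. In the product, C6 carries the dimethylboryl group and its original hydrogen, while C2 carries the cyclopropyl group and the former H3. The link C6-C2 is drawn triple in the alkyne and double in the product, and the two carbons stay bonded on both sides of the arrow. As drawn, the dimethylboryl group and the cyclopropyl group stand on opposite sides of that double bond, which places B3 and H3 on the same side. Neither alkyne carbon bears any heteroatom in the reactant, and boron is the one heteroatom attached to C6 in the product. The two methyl groups stay on B3 throughout.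

Energies are electronic, at B3LYP-D3(BJ)/def2-SVP in the gas phase, counted from the complex of the two partners; how far a bond has come means the share made of its change in Wiberg bond order between the path's two ends.

The barrier comes to 5.0 kcal/mol, the reaction energy to -49.4 kcal/mol.

At the saddle point C6-B3 measures 1.74 Å (bond order 0.60), C2-H3 measures 1.85 Å (bond order 0.12) and B3-H3 measures 1.25 Å (bond order 0.76).

At the saddle point the three forming and breaking bonds have come 29% of their way on the mean; its class, 92 steps computed alike, has a median of 28%, with eight of ten from 21% to 34%: this step lies inside that span.

Cut in two at their median reaction energy, -48.9 kcal/mol, these steps part so: the more downhill half has its saddle points at a median of 26%, the other half at 29%: 3 points apart, the more downhill half the less far along, but step by step the tie is weak (a correlation of +0.27 between reaction energy and progress; under +0.50): in this class the two halves do not part clearly; this step is of the more downhill half.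

Three classes, computed alike and ordered by their median reaction energies, each with that median and, behind it, the median of how far the bonds have come at its saddle points: this step's own class, 92 steps: -48.9 kcal/mol, 28%; 221 steps of the kind a [3,3]-sigmatropic rearrangement of an allylic imidate to an amide (the Overman type): -20.4 kcal/mol, 44%; 81 steps of the kind a 1,5-electrocyclisation of a vinyldiazo compound to a 3H-pyrazole: -4.2 kcal/mol, 41%.

A next step of this step's class has 7 points to allow for around the class's median: eight of ten or more of its steps keep within that. At the more reliable ωB97M-V/def2-TZVP the median reaction energy for the 1,5-electrocyclisation of a vinyldiazo compound to a 3H-pyrazole would be about -11 kcal/mol in place of -4.2 kcal/mol.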